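A: Two bonds have to break in `C[C@@]1(C2CC2)C[C@H:4]2[CH:7]=[CH:8][C@@H:1]1[C:2](=O)[O:5]2>>O=[C:2]=[O:5].C[C@@]1(C2CC2)C[CH:4]=[CH:7][CH:8]=[CH:1]1`: C1-C2 and C4-O5. No pair of atoms that starts apart has to be joined.

B: Then what gets made?

A: Double bonds, out of bonds already there. C1-C8 rises to a double bond, C7-C4 rises to a double bond, and C8-C7 drops to a single bond. O5-C2 rises to a double bond as well, in the small molecule that leaves.

B: Walk me through the starting structure.

A: C1 and C4 are the bridgeheads, linked by three bridges of two atoms each. One bridge is C8 and C7 with their double bond. One is C2 and O5, with C2 also carrying a carbonyl oxygen. The third is two carbons: a methylene on C4, and on C1 a carbon bearing a methyl and a cyclopropyl group.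

B: And what is left at the end?

A: C2 and O5 depart with the carbonyl oxygen as one molecule. A six-membered carbon ring stays, with double bonds at C7-C4 and C1-C8, and its methyl and cyclopropyl groups remain on their carbon.

A: As drawn, from left to right, this step is a retro-Diels-Alder loss of carbon dioxide from the bicyclic adduct of a 2-pyrone and an alkene.

B: Where do the geometries come from?

A: The saddle point and the minima on both sides were optimised at B3LYP-D3(BJ)/def2-SVP. The other levels here are single points on those geometries: M06-2X/6-31G(d), M06-2X/6-311+G(d,p) and ωB97M-V/def2-TZVP.

B: Then the open questions. How high is this saddle point at each level? What sign does the reaction energy carry at each?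

A: For the energies, the level is B3LYP-D3(BJ)/def2-SVP in the gas phase, the energies are given in electronic energy and a barrier is counted from the reactant at its lowest located minimum, unless something else is named.

B: Shifts before barriers. What does going to M06-2X/6-31G(d) do?

A: Set against B3LYP-D3(BJ)/def2-SVP, M06-2X/6-31G(d)//B3LYP-D3(BJ)/def2-SVP raises the barrier, counted from the reactant at its lowest located minimum, by 9.2 kcal/mol; both barriers are in electronic energy in the gas phase.

B: Same functional, the other basis set?

A: Set against B3LYP-D3(BJ)/def2-SVP, M06-2X/6-311+G(d,p)//B3LYP-D3(BJ)/def2-SVP raises the barrier, counted from the reactant at its lowest located minimum, by 6.7 kcal/mol; both barriers are in electronic energy in the gas phase.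

B: And the remaining level?

A: Set against B3LYP-D3(BJ)/def2-SVP, ωB97M-V/def2-TZVP//B3LYP-D3(BJ)/def2-SVP raises the barrier, counted from the reactant at its lowest located minimum, by 6.7 kcal/mol; both barriers are in electronic energy in the gas phase.

B: Now the barriers themselves, in that order, opening with the level of the geometries.

A: Breaking C1-C2 and C4-O5 costs a 31.6 kcal/mol barrier at B3LYP-D3(BJ)/def2-SVP in the gas phase, in electronic energy, above the reactant at its lowest located minimum. Next comes a 40.8 kcal/mol barrier at M06-2X/6-31G(d)//B3LYP-D3(BJ)/def2-SVP in the gas phase, in electronic energy, above the reactant at its lowest located minimum. Then stands a 38.3 kcal/mol barrier at M06-2X/6-311+G(d,p)//B3LYP-D3(BJ)/def2-SVP in the gas phase, in electronic energy, above the reactant at its lowest located minimum. The list closes with a 38.3 kcal/mol barrier at ωB97M-V/def2-TZVP//B3LYP-D3(BJ)/def2-SVP in the gas phase, in electronic energy, above the reactant at its lowest located minimum.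

B: Now the balance between the bicyclic reactant and the two products, level by level.

A: The calculation opens with a -2.6 kcal/mol reaction energy at B3LYP-D3(BJ)/def2-SVP in the gas phase, in electronic energy, between the separate, relaxed molecules of the two sides. Next comes a 4.2 kcal/mol reaction energy at M06-2X/6-31G(d)//B3LYP-D3(BJ)/def2-SVP in the gas phase, in electronic energy, between the separate, relaxed molecules of the two sides. Then stands a -1.4 kcal/mol reaction energy at M06-2X/6-311+G(d,p)//B3LYP-D3(BJ)/def2-SVP in the gas phase, in electronic energy, between the separate, relaxed molecules of the two sides. The list closes with a -1.0 kcal/mol reaction energy at ωB97M-V/def2-TZVP//B3LYP-D3(BJ)/def2-SVP in the gas phase, in electronic energy, between the separate, relaxed molecules of the two sides.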